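What bonds change, between which named atoms, when the amine oxide drawn here passes to its two products, and what does the barrier of that step come to? The structures as drawn, with the groups on and next to the reacting atoms, are `CC(C)[C@@:4](C)([CH3:5])[N+:9](C)(C)[O-:2]>>CC(C)[C:4](C)=[CH2:5].C[N:9](C)[OH:2]`. The step drawn here, read from left to right, is a Cope elimination.

The reactant is `CC(C)[C:4](C)([CH3:5])[N+:9](C)(C)[O-:2]`. Carbon C4 stands at its centre with four neighbours: an isopropyl group, a methyl group, the methyl carbon C5 and the nitrogen N9. C5 carries three hydrogens, and one of them is named H5. N9 also has four neighbours, namely C4, two methyl groups and the oxygen O2, and as drawn it carries the formal positive charge. O2 is bonded to N9 alone and carries the formal negative charge, so the molecule as a whole is neutral, with its two formal charges on neighbouring atoms. Read along the bonds, the atoms that take part form a chain: H5, C5, C4, N9, O2. Both ends of this chain lie in one molecule, so the hydrogen and the oxygen that receives it belong to the same reactant.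

The bonds that change are these. H5-C5 breaks and H5-O2 forms, which moves H5 from carbon to oxygen. C4-N9 breaks, and this cuts the molecule into two fragments. C5-C4 rises to a double bond. In the alkene `[CH2:5]=[C:4](C)C(C)C`, C5 is now a methylene end, and C4 bears the methyl and isopropyl groups beside its double bond. In the hydroxylamine `C[N:9](C)[OH:2]`, O2 bears the former H5, and N9 has three neighbours and a formal charge of zero.

Counted from the reactant at its lowest located minimum; in this class one molecule passes through the saddle point; all at B3LYP-D3(BJ)/def2-SVP in the gas phase, the geometries and harmonic frequencies too. The energy that vibrations keep at absolute zero, the zero-point energy, differs between starting point and saddle point: that difference is added. In electronic energy 14.2 kcal/mol, with zero-point energy 10.1 kcal/mol: this reaction's correction comes to -4.1 kcal/mol. In the 63 reactions counted for this class the median correction is -4.3 kcal/mol, four in five from -4.8 kcal/mol to -3.5 kcal/mol. For a further reaction of the class: its electronic barrier less 4.3 kcal/mol, margin 0.8 kcal/mol: enough in at least four of five counted reactions. 14.2 kcal/mol less 4.3 kcal/mol leaves 9.9 kcal/mol; computed: 10.1 kcal/mol; the gap, 0.2 kcal/mol, lies inside the margin. B3LYP-D3(BJ)/def2-SVP puts this step's electronic barrier too low: on the same geometries ωB97M-V/def2-TZVP gives 23.4 kcal/mol.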